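The drawing puts two groups on neighbouring ring carbons: `CN(C)C(=O)[C:4]1=[CH:3]CCC[C@H:2]1[N:5]=[N+:8]=[N-:9]>>CN(C)C(=O)[C:4]1=[CH:2]CCC[C@@H:3]1[N:9]=[N+:8]=[N-:5]`. The ring has six members, and its other three atoms are plain methylene groups. The azide chain sits on C2 through N5 and runs on through N8 to the end nitrogen, N9. The dimethylamide group sits on C4, and C4 is joined to C2 on one side and, by the ring double bond, to C3 on the other. The amide nitrogen carries two methyl groups, and the amide carbon is joined straight to C4. C3 carries one hydrogen and no group of its own, and C2 carries one hydrogen beside the azide chain. On the product side the azide chain is bound to C3 through N9, and the dimethylamide group still sits on C4. So N5-C2 breaks and N9-C3 forms. C4-C3 drops to a single bond, and C2-C4 rises to a double bond.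

As drawn, from left to right, this step is a [3,3]-sigmatropic shift of an allylic azide (Winstein rearrangement). The two sides of this step are mirror images of one molecule, which a drawing without stereo marks does not show: the step is degenerate.

The charges are IAO charges and the bond orders are of Wiberg's kind, in the IAO basis, at B3LYP-D3(BJ)/def2-SVP. How long are N9-C3 and N5-C2 at the saddle point? How far has each come there, and which of the two moves along the path first? Does the path stop at any point between its two ends? Which ring bonds move with them, and how does the azide chain look at that point? What becomes of the charge on N9 and C3?

The path runs in one stage. The optimised saddle point has 2.16 Å for N9-C3 and 2.21 Å for N5-C2 at the transition state. The two ends of the path give the scale, with N5-C2 at 1.49 Å at the reactant end of the path and N9-C3 at 1.50 Å at the product end of the path. Back at the saddle point, the calculation has an N9-C3 bond order of 0.32 at the transition state and an N5-C2 bond order of 0.29. N9-C3 stands at 35% of its change in bond order, and N5-C2 stands at 69% of its change in bond order. At the transition state, N9-C3 is less advanced than N5-C2. The two forming and breaking bonds have made 52% of their change in bond order on average at the transition state, and the saddle point is central. As for the sequence, along the path N5-C2 changes before N9-C3. The two ring bonds around C4 come out with a C2-C4 bond order of 1.41 at the transition state and a C4-C3 bond order of 1.40. In the azide chain the same point has an N5-N8 bond order of 1.94 and an N8-N9 bond order of 1.87. N9 carries -0.22 e on N9 at the reactant end of the path and -0.34 e on N9 at the transition state. C3 carries -0.12 e on C3 at the reactant end of the path and -0.02 e on C3 at the transition state.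

How high is the climb, and where does the step end? The level is ωB97M-V/def2-TZVP//B3LYP-D3(BJ)/def2-SVP in the gas phase and the energies are given in free energy (low modes after Grimme, 1 atm), unless something else is named; a barrier is counted from the reactant at its lowest located minimum. The calculation gives a 28.9 kcal/mol barrier in free energy (low modes after Grimme, 1 atm) above the reactant at its lowest located minimum at ωB97M-V/def2-TZVP//B3LYP-D3(BJ)/def2-SVP in the gas phase. The end of the step comes with a reaction energy of 0.0 kcal/mol in free energy (low modes after Grimme, 1 atm) between the separate, relaxed molecules of the two sides at ωB97M-V/def2-TZVP//B3LYP-D3(BJ)/def2-SVP in the gas phase.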